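`O=[S:2]1(=O)[CH2:8][C:5](c2ccccc2Cl)=[C:1](C(F)(F)F)[CH2:7]1`

Start with two bonds, C8-S2 and C7-S2, and find them in the reaction as drawn: `O=[S:2]1(=O)[CH2:8][C:5](c2ccccc2Cl)=[C:1](C(F)(F)F)[CH2:7]1>>O=[S:2]=O.FC(F)(F)[C:1]([C:5](c1ccccc1Cl)=[CH2:8])=[CH2:7]`. The step drawn here, read from left to right, is a cheletropic loss of sulfur dioxide from a 3-sulfolene to a diene.

What do you have on the left? One molecule, `O=[S:2]1(=O)[CH2:8][C:5](c2ccccc2Cl)=[C:1](C(F)(F)F)[CH2:7]1`, a five-membered ring of one sulfur and four carbons. S2 is the ring's sulfur, and it carries two oxygens, each drawn with a double bond. C8 and C7 are methylene carbons, each bonded to S2. The remaining ring atoms, C5 and C1, share the ring's carbon-carbon double bond. What sits on those two? C5 bears a phenyl ring with a chlorine on the carbon next to the point of attachment, and C1 bears a trifluoromethyl group.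

And on the right? You now have two molecules. The first, `O=[S:2]=O`, is sulfur dioxide: S2 with its two oxygens and no bond to carbon. The second, `[CH2:8]=[C:5]([C:1](=[CH2:7])C(F)(F)F)c1ccccc1Cl`, is the diene, an open chain that runs C8, C5, C1, C7.

Which bonds are gone? C8-S2 breaks and C7-S2 breaks, and the ring opens. Which bonds are new? Look for a pair of atoms that is apart on the left and bonded on the right, and you find none. The change lies in the carbon chain: C8-C5 rises to a double bond, C1-C7 rises to a double bond, and C5-C1 drops to a single bond. C8 and C7 are now the two methylene ends of the diene.

In this class one molecule becomes two; energies, geometries and harmonic frequencies alike come from B3LYP-D3(BJ)/def2-SVP, gas phase; for both reaction energies the reactant side's energy is taken off the product side's: a difference between the separate, relaxed molecules of the two sides. The correction of this step is -3.2 kcal/mol: its reaction energy is 8.4 kcal/mol in electronic energy and 5.2 kcal/mol with zero-point energy. Every vibration keeps some energy even at absolute zero, its zero-point energy; one molecule ends as two, so some vibrations have turned into free motion, and the product side holds less zero-point energy. Whatever the class, over 8,144 computed steps in which one molecule becomes two, the largest with 24 non-hydrogen atoms, the median correction is -3.8 kcal/mol, four in five from -5.0 kcal/mol to -2.4 kcal/mol; for any such step of a class not counted here: take 3.8 kcal/mol off its electronic reaction energy; margin 1.4 kcal/mol. Within the class, over 493 counted steps, the correction has its median at -3.5 kcal/mol; -3.8 kcal/mol to -3.2 kcal/mol holds four of five; this step lies at the upper end of that range. On a further step of the class the estimate of the reaction energy with zero-point energy is its electronic reaction energy less 3.5 kcal/mol, give or take 0.3 kcal/mol, as far as that range reaches from the median; the margins told here describe the correction's spread, not the reaction energy's accuracy. On this step, by the count of molecules alone, 8.4 kcal/mol less 3.8 kcal/mol gives 4.6 kcal/mol, 0.6 kcal/mol from the computed 5.2 kcal/mol: inside the count's margin of 1.4 kcal/mol. By the class's rule the estimate is 8.4 kcal/mol less 3.5 kcal/mol, or 4.9 kcal/mol: a gap of 0.3 kcal/mol to the computed 5.2 kcal/mol, inside that rule's margin of 0.3 kcal/mol; here the class's rule comes nearer. On the same geometries the more reliable ωB97M-V/def2-TZVP gives this step an electronic reaction energy of +17.0 kcal/mol.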